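In `C=[C:6]([CH:4]=[O:3])[CH2:2]N.N[OH:8]>>C=[C:6]([O:8]N)[CH:4]([OH:3])[CH2:2]N`, the bonds to be made are C4-C2, C6-O8 and O3-H8, and the bonds to be broken are C2-C6 and O8-H8. In this step a carbon-carbon bond forms, a carbon-oxygen bond forms, a hydrogen-oxygen bond forms, a carbon-carbon bond breaks, a hydrogen-oxygen bond breaks and a carbon-oxygen double bond becomes a single bond; the steps of its class, steps that start from two molecules, taken from a public data set and computed anew, all share this pattern of bonds between the same elements. Membership goes by the changing bonds and by which of them share an atom, not by what else the molecules bear; the largest member has 10 non-hydrogen atoms.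

What are the two molecules? One is an aldehyde: C4 bears one hydrogen and the double bond to O3, and it is joined to C6. C6 is an alkene carbon whose double-bond partner is a methylene end, and its third neighbour is C2, a methylene carbon with an amino group on it. The other molecule is hydroxylamine, in which O8 bears H8 and a nitrogen with two hydrogens.

What happens at the carbonyl group? O3 takes up H8 from O8, and C4-O3 drops to a single bond.

What is new in the product? C6 now carries O8, with the nitrogen of the former hydroxylamine on it, in the place where C2 stood. C4 now carries C2 with its amino group, along with a hydroxyl group made of O3 and the former H8.

How are the reacting atoms arranged at the saddle point? They form a ring of six atoms.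

The geometries come from B3LYP-D3(BJ)/def2-SVP; the barriers, electronic energies in the gas phase, count from the separated molecules.

At M06-2X/def2-TZVP this step's barrier is 73.7 kcal/mol, at ωB97M-V/def2-TZVP 74.3 kcal/mol: a move by +0.6 kcal/mol. Eight of ten of the 33 steps of its class computed alike show a move between -0.8 kcal/mol and +0.6 kcal/mol, with a median of -0.2 kcal/mol: this step lies at the upper edge of that span. The class's median move is small, -0.2 kcal/mol, so it is the allowance that counts; for a next step computed alike expect the barrier at ωB97M-V/def2-TZVP within 0.8 kcal/mol of its barrier at M06-2X/def2-TZVP plus the class's median: of the steps counted, eight of ten or more bear that out. Taken as it is, this step's barrier at M06-2X/def2-TZVP misses the one at ωB97M-V/def2-TZVP by 0.6 kcal/mol; the sum with the median, 73.5 kcal/mol, is 0.8 kcal/mol off, within the allowance; on this step the median added makes the miss larger, not smaller. This step belongs to the 33 steps counted.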